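`Cl[C:1]1=[CH:9]CC[CH:2]=[CH:5]1.N#C[C:3]#[C:6]C#N`

Which bonds have to be made here, and which have to be broken? Two have to be made, C9-C3 and C2-C6, and none is broken outright, as you can read from the reaction: `Cl[C:1]1=[CH:9]CC[CH:2]=[CH:5]1.N#C[C:3]#[C:6]C#N>>N#C[C:3]1=[C:6](C#N)[C@@H:2]2CC[C@H:9]1[C:1](Cl)=[CH:5]2`. The step drawn here, read from left to right, is a Diels-Alder reaction with an alkyne as the dienophile.

What are the two molecules? The one on the left, `Cl[C:1]1=[CH:9]CC[CH:2]=[CH:5]1`, is a six-membered carbon ring with two double bonds, C9-C1 and C5-C2, and C1-C5 is the single bond that joins them. The four carbons of the diene run C9, C1, C5, C2, with C9 and C2 as its two ends. The chlorine stands on C1, an inner carbon of the diene and a neighbour of C9. C9, C5 and C2 each carry one hydrogen. The other two ring atoms are methylene groups, and this pair links C9 to C2 around the back of the ring.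

Its partner, `N#C[C:3]#[C:6]C#N`, is a chain of four carbons with a nitrogen at each end. C3 and C6 are joined by the triple bond, and each of them carries one cyano group.

Which atoms meet? C9 bonds to C3, and C2 bonds to C6. What happens to the bonds between? C9-C1 drops to a single bond, C5-C2 drops to a single bond, and C1-C5 rises to a double bond. C3-C6, triple on the left, is double on the right.

What do you have on the right, then? A new six-membered ring runs through C9, C3, C6, C2, C5 and C1, and the old ring is still there, so the product is bicyclic, with C2 and C9 as its bridgeheads. Three bridges span these two atoms: the two methylene groups, the pair C3 and C6 with their cyano groups, and the pair C1 and C5 with the chlorine on C1. Each bridgehead keeps its hydrogen and now has four single bonds.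

B3LYP-D3(BJ)/def2-SVP for energies, geometries and harmonic frequencies alike, ideal gases at 298.15 K and 1 atm each; in this class two molecules meet at the saddle point, and barriers count from the separated molecules. A Gibbs free energy of activation adds to the electronic barrier the changes in zero-point energy, thermal enthalpy and, times minus the temperature, entropy. This reaction's barrier: 9.5 kcal/mol in electronic energy, 21.4 kcal/mol in free energy; the correction is +11.9 kcal/mol. By itself the entropy term is +11.4 kcal/mol: two molecules that moved freely are one unit at the saddle point, and that motion is now vibration. In the 78 reactions counted for this class the median correction is +12.2 kcal/mol, four in five from +11.3 kcal/mol to +12.6 kcal/mol; here it lies inside that range. Adding 12.2 kcal/mol to the electronic barrier of each of these reactions gave the one in free energy to within 0.9 kcal/mol in at least four cases in five: the margin to keep. For this reaction the sum is 21.7 kcal/mol, the computed barrier 21.4 kcal/mol: a gap of 0.3 kcal/mol, inside the margin.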